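A: If I change the level of theory, what happens to the barrier of this step?

B: Start with the drawing, before any energy: `C[CH2:9][OH:5].FC(F)[C:8](c1cccc(C(F)(F)F)c1)=[O:4]>>C[CH:9]=[O:5].FC(F)[C@H:8](c1cccc(C(F)(F)F)c1)[OH:4]`. On the left, C9 carries a methyl group, O5 and H9, and O5 carries H5. In the other molecule, C8 is a carbonyl carbon, joined to O4 by a double bond, and it bears a difluoromethyl group and a benzene ring with a trifluoromethyl group in the meta position. Compare the two sides and you can list what has to change. H9 leaves C9 and ends on C8: the H9-C9 bond breaks and the H9-C8 bond forms. H5 leaves O5 and ends on O4: the O5-H5 bond breaks and the H5-O4 bond forms. C9-O5 rises to a double bond, and C8-O4 drops to a single bond.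

The step drawn here, read from left to right, is an uncatalysed transfer of two hydrogens from an alcohol to a carbonyl group.

Two questions stay open, and the drawing answers neither. How high is the barrier at each level? How far does that number differ from one level to the next?

Your question needs one thing settled beforehand. The saddle point and the minima on both sides were optimised at B3LYP-D3(BJ)/def2-SVP, and every other level is a single point on those geometries. For what comes now, here the level is B3LYP-D3(BJ)/def2-SVP in the gas phase, energies are told in electronic energy and a barrier is measured from the separated molecules, save where something else is named.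

Take the shifts before the barriers themselves. Begin with the two levels that change one part of that name. For the first of them, in electronic energy in the gas phase, the change from B3LYP-D3(BJ)/def2-SVP to B3LYP/def2-SVP//B3LYP-D3(BJ)/def2-SVP raises the barrier, counted from the separated molecules, by 6.4 kcal/mol. For the second, in electronic energy in the gas phase, the change from B3LYP-D3(BJ)/def2-SVP to B3LYP-D3(BJ)/6-31G(d)//B3LYP-D3(BJ)/def2-SVP raises the barrier, counted from the separated molecules, by 3.7 kcal/mol. Next stands a different functional on the same basis set. There, in electronic energy in the gas phase, the change from B3LYP-D3(BJ)/def2-SVP to PBE0-D3(BJ)/def2-SVP//B3LYP-D3(BJ)/def2-SVP lowers the barrier, counted from the separated molecules, by 2.6 kcal/mol. The last level carries a new name in both parts. Here, in electronic energy in the gas phase, the change from B3LYP-D3(BJ)/def2-SVP to ωB97X-D/6-311+G(d,p)//B3LYP-D3(BJ)/def2-SVP raises the barrier, counted from the separated molecules, by 7.7 kcal/mol.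

Now the barriers themselves, in the same order of levels, with the geometry's own level in front. With the saddle point and the minima on both sides kept as optimised at B3LYP-D3(BJ)/def2-SVP, the barrier in electronic energy above the separated molecules in the gas phase comes to 17.6 kcal/mol at B3LYP-D3(BJ)/def2-SVP, 24.0 kcal/mol at B3LYP/def2-SVP, 21.3 kcal/mol at B3LYP-D3(BJ)/6-31G(d), 15.0 kcal/mol at PBE0-D3(BJ)/def2-SVP and 25.3 kcal/mol at ωB97X-D/6-311+G(d,p).

That leaves the two sides of the step, taken as separate molecules, again in the same order. The calculation has a -2.3 kcal/mol reaction energy at B3LYP-D3(BJ)/def2-SVP in the gas phase, in electronic energy, between the separate, relaxed molecules of the two sides. Beside it stands a -2.0 kcal/mol reaction energy at B3LYP/def2-SVP//B3LYP-D3(BJ)/def2-SVP in the gas phase, in electronic energy, between the separate, relaxed molecules of the two sides. Next comes a -0.9 kcal/mol reaction energy at B3LYP-D3(BJ)/6-31G(d)//B3LYP-D3(BJ)/def2-SVP in the gas phase, in electronic energy, between the separate, relaxed molecules of the two sides. Then comes a -3.0 kcal/mol reaction energy at PBE0-D3(BJ)/def2-SVP//B3LYP-D3(BJ)/def2-SVP in the gas phase, in electronic energy, between the separate, relaxed molecules of the two sides. The list closes with a -3.1 kcal/mol reaction energy at ωB97X-D/6-311+G(d,p)//B3LYP-D3(BJ)/def2-SVP in the gas phase, in electronic energy, between the separate, relaxed molecules of the two sides.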